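What barrier does the step `C[C:6](C)=[CH2:5].O[CH:3](O)[CH3:1]>>O[C:3](O)=[CH2:1].C[CH:6](C)[CH3:5]` have in two kinds of calculation, and what does that tell us about a next step of its class?

The bonds to be made are H3-C6 and H1-C5; the bonds to be broken are C3-H3 and C1-H1. By its class are meant the steps of two public data sets, computed anew, that share its pattern of bonds formed, broken and changed in order between the same elements. Let us go through the structures slowly, one molecule at a time, and keep the labels in view. The molecule `[CH3:1][CH:3](O)O` is a geminal diol. Its carbon C3 carries two hydroxyl groups, the hydrogen H3 and the carbon C1. C1 is a methyl carbon, and H1 is one of its three hydrogens. So the two hydrogens that leave stand on neighbouring carbons, one on the carbon with the oxygens and one on the carbon with none. The partner `[CH2:5]=[C:6](C)C` is isobutene. Its carbon C6 carries two methyl groups and is joined by a double bond to C5, a methylene end with two hydrogens. No formal charge stands anywhere in either molecule. H3 passes from C3 to C6, and H1 passes from C1 to C5, in the same step. Both hydrogens land on the two carbons of that double bond, and all four bonds that form or break are bonds between carbon and hydrogen. No bond to oxygen changes, and the two methyl groups on C6 stay as drawn. At the saddle point the reacting atoms form a ring of six atoms: C3, H3, C6, C5, H1 and C1. In `[CH2:1]=[C:3](O)O`, an ethenediol, C3-C1 rises to a double bond, with two hydrogens left on C1. In `C[CH:6](C)[CH3:5]`, isobutane, C6-C5 drops to a single bond, C6 now bears the former H3, and C5 is a methyl carbon that bears the former H1.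

Electronic energies in the gas phase, barriers from the separated molecules; both levels on geometries from B3LYP-D3(BJ)/def2-SVP. Between B3LYP/def2-SVP and B3LYP-D3(BJ)/def2-SVP this step's barrier moves by -5.9 kcal/mol: from 54.2 kcal/mol to 48.3 kcal/mol. Among the 71 steps of its class computed alike the median move is -5.7 kcal/mol; between -6.9 kcal/mol and -4.7 kcal/mol lie eight of ten: this step lies inside that span. What to allow for on a next step of this class computed alike: 1.2 kcal/mol around the barrier at B3LYP/def2-SVP with the class's median added, as in eight of ten or more of these steps. For this step too the sum came within the allowance: 48.5 kcal/mol, 0.2 kcal/mol from its barrier at B3LYP-D3(BJ)/def2-SVP; taken as it is, the barrier at B3LYP/def2-SVP misses that at B3LYP-D3(BJ)/def2-SVP by 5.9 kcal/mol; this step is one of the 71 steps counted.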